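On seeing the structures below, the forecaster thought of a carbene carbon with an empty orbital. The drawing is this: `[Cl:8][C:1][Cl:3].CC(C)(c1cccc(Cl)c1)[C:9]#[CH:7]>>CC(C)(c1cccc(Cl)c1)[C:9]1=[CH:7][C@:1]1([Cl:8])[Cl:3]`.

The step drawn here, read from left to right, is an addition of a singlet carbene to an alkyne (a cyclopropene forms).

Partner A is `[Cl:8][C:1][Cl:3]`, which bears C1, Cl3 and Cl8, and partner B is `[CH:7]#[C:9]C(C)(C)c1cccc(Cl)c1`, which bears C7 and C9. C7 carries a hydrogen, and C9 carries a quaternary carbon with two methyl groups and a chlorophenyl ring. Two bonds must form, C1-C7 and C1-C9. The product is drawn with a three-membered ring that holds a double bond and carries both chlorines on its remaining corner.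

How high should the barrier be? The forecaster reasoned that electrons would flow from the triple bond into the empty orbital of C1. It judged that an alkyne would be a weaker nucleophile toward a carbene than an alkene. It thought that the tertiary alkyl group on C9 would donate weakly, and that the chloroaryl ring would stand too remote to help. It expected the forming cyclopropene to add to the barrier. From this the forecaster inferred a figure for the barrier above the complex of the two partners.

Would C1 reach both alkyne carbons evenly? The forecaster reasoned that C1 would lean toward the terminus C7. It expected C9 to bear the developing positive charge with help from its tertiary alkyl group. C1-C7 should then be the shorter contact at the transition state, and C1-C9 should be the longer one, shielded by the quaternary group as well.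

What should the transition state look like as a whole? The forecaster expected it to be early. It reasoned that forming two new bonds from a reactive carbene would release much energy, and that the barrier should be crossed with those bonds still long.

What stands at the top of the path? The calculation locates a saddle point with a single imaginary frequency of 227i cm-1. Along the path the bonds change in one stage. Of the stretching of the two forming bonds in the imaginary mode, C1-C9 makes up 77%.

How close has C1 come to the two alkyne carbons? The optimised structure has a C1-C7 distance of 2.61 Å at the transition state. The forecast of 2.20 Å for C1-C7 came out 0.41 Å too short. On the side of the substituted carbon, the same structure shows a C1-C9 distance of 2.16 Å. The forecast of 2.50 Å for C1-C9 came out 0.34 Å too long.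

How high is the climb to this point? Unless something else is named, an energy here is an electronic energy at M06-2X/def2-TZVP on geometries from B3LYP-D3(BJ)/def2-SVP in the gas phase, and a barrier is counted from the complex of the two partners. The calculation gives a 6.2 kcal/mol barrier in electronic energy above the complex of the two partners at M06-2X/def2-TZVP//B3LYP-D3(BJ)/def2-SVP in the gas phase. The blind forecast of 10.5 kcal/mol for the barrier in electronic energy above the complex of the two partners at M06-2X/def2-TZVP//B3LYP-D3(BJ)/def2-SVP in the gas phase came out 4.3 kcal/mol too high.

What does the whole step come to? The two ends of the path are separated by a -65.5 kcal/mol reaction energy in electronic energy between the minima at the two ends of the path at M06-2X/def2-TZVP//B3LYP-D3(BJ)/def2-SVP in the gas phase.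

Which way does charge run between the partners? The frontier levels in question are the HOMO of partner B at -6.7 eV at B3LYP-D3(BJ)/def2-SVP, facing the LUMO of partner A at -3.4 eV at B3LYP-D3(BJ)/def2-SVP. The gap from the HOMO of partner B to the LUMO of partner A at B3LYP-D3(BJ)/def2-SVP, 3.4 eV, is smaller than the gap from the HOMO of partner A to the LUMO of partner B at B3LYP-D3(BJ)/def2-SVP, 6.5 eV. Bond orders are Wiberg bond orders in the IAO basis and charges are IAO charges, at B3LYP-D3(BJ)/def2-SVP. On that count, partner B has given up 0.14 e of charge at the transition state, and partner A has taken up 0.14 e of charge at the transition state.

How far have the bonds come at the saddle point? For scale, the path ends with a C1-C7 distance of 1.46 Å at the product end of the path and a C1-C9 distance of 1.46 Å. The saddle point itself carries a C1-C7 bond order of 0.26 at the transition state and a C1-C9 bond order of 0.27. Within the alkyne the structure has a C7-C9 bond order of 2.58, and on the carbene side it has a Cl8-C1 bond order of 1.21 and a C1-Cl3 bond order of 1.19. The two forming bonds have made 25% of their change in bond order on average. The blind forecast that the transition state would be early holds: the saddle point is early.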